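Seeing the two reactants, the forecaster thought of a four-centre addition, and it expected the small ring at the saddle point to cost a great deal of energy. Before going on with that reasoning I want the structures down in my own reading. The reactants are `N[C:4](=O)[OH:9]` and `CO[CH:3]=[CH2:1]`, and the product is the single molecule `CO[CH:3]([OH:9])[CH2:1][C:4](N)=O`. C4 is the carbonyl carbon of the acid; it carries the amino group and the hydroxyl oxygen O9. C1 is the terminal methylene carbon of the alkene, and C3 is its neighbour, which bears the methoxy group. Between reactants and product, C1-C4 forms, C3-O9 forms and C4-O9 breaks. C3-C1 drops to a single bond. The reacting atoms C1, C3, O9 and C4 make a ring of four atoms at the transition state.

Now the rest of the forecast. The forecaster reasoned that the methoxy group should make C1 the nucleophilic end of the alkene and should let C3 carry positive charge. It therefore expected the carbon-carbon bond to be the more developed of the two new bonds, with the oxygen still distant from C3. The forecaster argued that the amino group should feed electron density into the carbonyl group, that this should make C4 a poorer electrophile, and that it should cancel the help from the methoxy group. On the barrier, the forecaster concluded that it should stay in the range it associated with four-centre additions to alkenes. The forecaster also thought the carbonyl group would steady negative charge building on O9 (mistakenly, since O9 is leaving that group and losing conjugation with it), so it expected a strongly stretched breaking bond at the saddle point. As for position, the forecaster assumed a reaction energy close to zero, and it expected a central transition state on that ground.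

Geometry of the saddle point next. The calculation gives lengths of 1.71 Å for C1-C4 and 2.18 Å for C3-O9 and 1.64 Å for C4-O9 at the transition state. To read these lengths as degrees of bonding I need a convention: bond orders are Wiberg bond orders in the IAO basis and charges are IAO charges, at B3LYP-D3(BJ)/def2-SVP on the data set's geometries. For the new carbon-carbon bond, C1-C4 has made 70% of its change in bond order at the transition state. For the new carbon-oxygen bond, C3-O9 has made 23% of its change in bond order. For the bond from the carbonyl carbon to the hydroxyl oxygen, C4-O9 has made 41% of its change in bond order. Comparing the two new bonds, at the transition state, C3-O9 is less advanced than C1-C4. Over the whole set, the three forming and breaking bonds have made 45% of their change in bond order on average at the transition state, and the calculation gives a synchronicity of 0.71 at the transition state. The charges the calculation puts on the alkene carbons are 0.27 e on C3 at the transition state and -0.37 e on C1. On the acid side it gives 0.52 e on C4 and -0.65 e on O9.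

Then the energies, with a note to myself on the convention: energies are given in electronic energy at B3LYP-D3/TZVP in the gas phase, unless something else is named, and a barrier is counted from the separate reactants, each as the data set optimised it on its own. The energies are the RGD1 data set's own, at B3LYP-D3/TZVP; the set assigned the saddle point to this reaction with a trained classifier and reports no path followed from it at a DFT level; bond orders and charges are ours, at B3LYP-D3(BJ)/def2-SVP on the data set's geometries. For the forward direction the calculation gives a barrier of 46.1 kcal/mol in electronic energy at B3LYP-D3/TZVP in the gas phase (above the separate reactants, each as the data set optimised it on its own). For the balance of the two sides it gives a reaction energy of -22.8 kcal/mol in electronic energy at B3LYP-D3/TZVP in the gas phase (between the molecules of the two sides, each as the data set optimised it on its own). At this level, and counted this way, the calculation puts the reaction further downhill than the forecast assumed. For the way back it gives a 68.8 kcal/mol reverse barrier in electronic energy at B3LYP-D3/TZVP in the gas phase (above the product as the data set optimised it on its own).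

Now the verdicts, item by item. On the height: the blind forecast of 47.0 kcal/mol for the barrier in electronic energy at B3LYP-D3/TZVP in the gas phase (above the separate reactants, each as the data set optimised it on its own) came out 0.9 kcal/mol too high, which counts as a hit. On where the saddle point sits: the blind forecast that the transition state would be central holds: the transition state is central. On the new bond to oxygen: the blind forecast of 2.05 Å for C3-O9 at the transition state came out 0.13 Å too short, which counts as a hit. On the bond that breaks: the forecast of 1.95 Å for C4-O9 came out 0.31 Å too long. A second calculation, at the more reliable ωB97M-V/def2-TZVP//B3LYP-D3(BJ)/def2-SVP and with each molecule at its lowest located minimum, gives this step a forward barrier of 56.0 kcal/mol.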